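`O=C1C=C2CCCC[C@H]2[C:3](=[O:6])CC1.[RuH:4]<-1<-2<-3<-4<-56(<-[NH:5](C)CC[O]6)<-[cH]6[cH]1[cH]5[cH]2[cH]3[cH]46`

The groups next to the metal Ru4 come first in this step, where a metal complex meets a bicyclic ketone: `O=C1C=C2CCCC[C@H]2[C:3](=[O:6])CC1.[RuH:4]<-1<-2<-3<-4<-56(<-[NH:5](C)CC[O]6)<-[cH]6[cH]1[cH]5[cH]2[cH]3[cH]46>>O=C1C=C2CCCC[C@H]2[C@H:3]([OH:6])CC1.[Ru:4]1<-2<-3<-4<-5<-6(<-[cH]7[cH]6[cH]2[cH]3[cH]4[cH]57)[N:5](C)CC[O]1`. At the start Ru4 holds benzene and an amino alkoxide. Ru4 also bears the hydride H4, and N5 of the chelate bears H5 and a methyl group. In the partner, C3 carries the ketone oxygen O6 and stands next to a ring-fusion carbon, and an enone group lies in the same ring. Arrows in the drawing mark atoms through which ligands lend electrons to the metal, and arrows from neighbouring carbons stand for one side-on hold. The step is the reduction of a carbonyl group by a ruthenium hydride and the amine bound beside it. In the drawing C3-H4 and O6-H5 form, and Ru4-H4 and N5-H5 break. The source of energies and coordinates is a neural network potential, OrbMol v2. At the start and at the end the two molecules lie together as one complex.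

The forecaster saw the drawing, the kind of step, the method and a note on the starting form, and no number. The forecaster reasoned that the arene left H4 and H5 side by side on the metal complex, so the ketone could dock through a hydrogen bond from H5 to O6. It expected one concerted but asynchronous step, with hydride delivery to C3 leading and the proton pulled across as charge built up on O6. It judged that the alkoxide arm made the hydride quite nucleophilic, while the methyl group on N5 made H5 slightly less acidic and added some crowding. It also reasoned that the alkoxide, and the nitrogen once it became an amide, would support the electron-poor metal left behind by donating into the empty site. The forecaster expected a moderate barrier, as C3 was hindered beside the ring fusion and less electrophilic than an aldehyde, with only a mild inductive effect from the remote enone. It weighed the new carbon-hydrogen and oxygen-hydrogen bonds against the lost carbonyl pi, metal-hydride and nitrogen-hydrogen bonds, and judged the net change to be slightly uphill of thermoneutral. It pictured a saddle point with Ru4-H4 only modestly stretched and C3-H4 still long.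

C3-H4 is 1.25 Å at the saddle, and at the transition state Ru4-H4 comes to 1.90 Å. At the saddle point O6-H5 is 1.47 Å, and N5-H5 reads 1.10 Å at the saddle. O6-C3 is 1.31 Å in the transition structure, and Ru4-N5 reads 2.11 Å at the transition state. The angle Ru4-H4-C3 is 152° at the transition state, and the angle N5-H5-O6 is 169° at the saddle point. At the saddle point the hydride lies nearer to carbon than to the metal but still bridges both, and the proton is on the move. No bond lengths are given for the start and the end, as too few were checked. The guess for C3-H4 in the transition structure, 1.60 Å, proved 0.35 Å too long, and for Ru4-H4 in the transition structure the forecast was 1.74 Å, 0.16 Å too short. OrbMol v2 was fitted to ωB97M-V/def2-TZVPD; a small network trained at this level on like steps corrected the electronic energies. Zero-point energy is not part of the electronic energies, and a hydrogen moves in this step. Barriers count from the starting form, as gas-phase electronic energy. The step passes over a barrier that comes to 9.6 kcal/mol. The barrier is counted from one arrangement and conformer of the partners, and a lower one may exist. The step ends 1.9 kcal/mol below its start. For the barrier the forecast stood at 9.0 kcal/mol, 0.6 kcal/mol too low. On the end minus the start the forecaster gave 2.0 kcal/mol, which is 3.9 kcal/mol too high. The path runs through to the alcohol, and it is less sure that no ion pair, with the hydride alone moved, lies on the way behind a saddle point of its own. The remaining steps of the cycle were left out.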